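The bonds to be made and broken stand in the labelled reaction `C[C:1]#[N+:6][CH-:9]/[C:2](C)=[C:8](/C1CCC1)[CH3:7]>>C/[CH:1]=[N:6]/[CH:9]=[C:2](/C)[C:8](C1CCC1)=[CH2:7]`: H7-C1 forms and H7-C7 breaks. The step drawn here, read from left to right, is a [1,6] shift of hydrogen from a methyl group, cis to the dipole on the far carbon of the vinyl group, to the nitrile carbon of a C-vinyl nitrile ylide, giving a 2-azatriene. In the reactant, the nitrile ylide, C1 carries a methyl group and a triple bond to N6, and N6 bears the formal positive charge. N6 is bonded to C9, which carries one hydrogen and the formal negative charge. C9 is joined to C2, which bears a methyl group and a double bond to C8. C8 bears a cyclobutyl group and C7, the methyl carbon that holds H7. H7 passes from C7 to C1. C7-C8 rises to a double bond, C8-C2 drops to a single bond, and C2-C9 rises to a double bond. In the product, the azatriene, C7 is a methylene end, C1 carries the former H7 and its methyl group, and the carbon-nitrogen triple bond of the reactant is a double bond. This product bears no formal charges. The zero of every barrier is the reactant at its lowest located minimum; no structure was relaxed in a solvent model: each such model acts on the gas-phase geometries as they are; barriers are told in electronic energy, at B3LYP-D3(BJ)/def2-SVP. From a conductor-like polarizable continuum model of acetonitrile to the SMD (solvation model based on density) continuum model of acetonitrile this step's barrier goes from 13.0 kcal/mol to 13.7 kcal/mol: the change of model shifts the barrier by +0.7 kcal/mol. Across the 166 steps counted in this class, the same change of model shifts the barrier by +0.6 kcal/mol in the median, and by +0.5 kcal/mol to +0.8 kcal/mol in eight of ten; this step, itself not counted, lies within that span. Should a further step of the class come up, the estimate of the barrier in the SMD model of acetonitrile is the value in the conductor-like model of acetonitrile plus 0.6 kcal/mol; the margin on that is 0.2 kcal/mol, the span's greatest distance from the median; that margin is on the change of model alone. This step's barrier by the rule is 13.0 kcal/mol plus 0.6 kcal/mol, which is 13.6 kcal/mol, while the SMD model of acetonitrile gives 13.7 kcal/mol, so that 0.1 kcal/mol lies between the two, inside the margin; had nothing been added, 0.7 kcal/mol would lie between the two.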